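Two bonds have to be made and one has to be broken in the reaction `C[C:1]#[CH:4].FC(F)(F)c1cccc([S:2][OH:3])c1>>C/[CH:1]=[CH:4]/[S@:2](c1cccc(C(F)(F)F)c1)=[O:3]`. The first reactant is propyne, a terminal alkyne. Its triple bond joins C1, which carries a methyl group, to C4, which carries a hydrogen atom. The second reactant is a sulfenic acid. Its sulfur atom S2 is bonded to a benzene ring and to the oxygen atom O3, and O3 carries the hydrogen atom H3. The benzene ring bears a trifluoromethyl group in the meta position relative to S2. In the reaction the O3-H3 bond breaks, the C1-H3 bond forms and the C4-S2 bond forms: H3 passes from the oxygen to the methyl-bearing alkyne carbon, and the sulfur attaches to the terminal alkyne carbon. The product is a vinyl sulfoxide, in which C1-C4 is a double bond. C1 now bears the former H3 beside its methyl group, C4 bears S2 beside its hydrogen atom, and O3, free of hydrogen, is doubly bonded to S2. As drawn, the methyl group and S2 stand on opposite sides of the new double bond, and S2 is a stereogenic centre.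

A card (the numbers of one class's reactions, counted together) of this reaction's class rests on 43 reactions that we have computed ourselves; each is, as drawn, a syn addition of a sulfenic acid to an alkyne over five centres, giving the vinyl sulfoxide; all of them pair a terminal alkyne with methanesulfenic acid or another sulfenic acid; where a reaction has more than one path, the card counts the one that forms the new stereogenic double bond in the (E) form. Among the card's reactions the group on the triple bond and the group on the sulfur of a sulfenic acid change; that is all in which they differ as drawn. Energies are electronic energies at ωB97M-V/def2-TZVP//B3LYP-D3(BJ)/def2-SVP in the gas phase; a barrier counts from the separated molecules. The card's median barrier is 14.5 kcal/mol, and eight of ten of its barriers lie between 9.9 kcal/mol and 17.8 kcal/mol. As an estimate for a member left out, the median of the others has a mean absolute error of 2.6 kcal/mol; for 42% of the members it lies within two kcal/mol. Without this reaction in the count the card's median, its estimate, is 14.5 kcal/mol. Computed, this reaction's barrier comes to 17.1 kcal/mol. That lies inside the span of the card's middle eight tenths. The estimate stands 2.6 kcal/mol too low, which is about as large as the 2.6 kcal/mol that the card errs by on the mean. At the saddle point, in eight of ten of the card's reactions C1-H3 measures between 1.41 Å and 1.57 Å; the card's estimate is 1.49 Å, the calculated length 1.40 Å; in eight of ten of the card's reactions C4-S2 measures between 2.28 Å and 2.38 Å; the card's estimate is 2.33 Å, the calculated length 2.38 Å; in eight of ten of the card's reactions O3-H3 measures between 1.09 Å and 1.19 Å; the card's estimate is 1.14 Å, the calculated length 1.20 Å.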